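Note to self, straight from the drawing: `C[Si](C)(C)O[C:7]1=[C:5](C)[CH2:11][CH:8]=[CH:6][CH2:1]1>>C[Si](C)(C)O[c:7]1[c:5](C)[cH:11][cH:8][cH:6][cH:1]1.[H][H]`. C1 stands next to C7, which bears the trimethylsilyloxy group, and C11 stands next to C5, which bears the methyl group. The step drawn here, read from left to right, is a loss of dihydrogen from a cyclohexa-1,4-diene to an arene. The left side is a six-membered carbon ring with two ring double bonds. In it, C1 and C11 are the methylene carbons, linked by way of C6 and C8 and also by way of C7 and C5. C1 carries H1 and a second hydrogen; C11 carries H11 and a second hydrogen. C6 and C8 each carry one hydrogen. On the right side stand two molecules: dihydrogen, and a benzene ring with the trimethylsilyloxy group on C7 and the methyl group on C5, neighbours on the ring. H1-C1 breaks, C11-H11 breaks, and H1-H11 forms. C1 and C11 each end with one hydrogen. In the diene, C7-C5 and C8-C6 are drawn double, and C1-C7, C1-C6, C5-C11 and C11-C8 are drawn single; in the arene each of these is drawn as a bond of the benzene ring. The two levels differ in how the energy is computed, not in the structures: the geometries are those of B3LYP-D3(BJ)/def2-SVP; electronic energies in the gas phase are used throughout; a reaction energy is the difference between the separate, relaxed molecules of the two sides. From B3LYP/def2-SVP to B3LYP-D3(BJ)/def2-SVP this step's reaction energy goes from -3.7 kcal/mol to -1.4 kcal/mol; that is a shift of +2.3 kcal/mol. Among the 117 steps counted for this class, the shift has its median at +1.3 kcal/mol; +1.2 kcal/mol to +1.9 kcal/mol holds eight of ten; this step, one of those counted, lies over that span. On a further step of the class, add 1.3 kcal/mol to the value at B3LYP/def2-SVP, and the result estimates that step's reaction energy at B3LYP-D3(BJ)/def2-SVP; 0.6 kcal/mol is the margin, that span's farthest reach from its median; that margin is on the change of level alone. Applied to this step, the rule turns -3.7 kcal/mol into -2.4 kcal/mol (plus 1.3 kcal/mol), where B3LYP-D3(BJ)/def2-SVP gives -1.4 kcal/mol, a gap of 1.0 kcal/mol, outside the margin. This step's reaction energy is better taken from ωB97M-V/def2-TZVP, which on the same geometries gives +2.0 kcal/mol. In electronic energy the step is therefore uphill, not downhill.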